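`C=[CH:7][C:8](N)(N)[C:9](C)=O`

The ring of reacting atoms at the saddle point has four members, C7, H7, C9 and C8. The reaction as drawn is `C=[CH:7][C:8](N)(N)[C:9](C)=O>>C=[C:7]=[C:8](N)N.C[CH:9]=O`. I read the left side as any synthetic chemist reads a substrate. C8 carries two amino groups, a vinyl group attached through C7, and an acetyl group attached through C9. The right side shows two molecules: one has a double bond between C7 and C8, with both amino groups still on C8, and the other is a two-carbon aldehyde with the former H7 on C9. So a hydrogen has to pass from one carbon to another while the molecule comes apart. C7-H7 breaks and C9-H7 forms. C8-C9 breaks, and C8-C7 rises to a double bond.

The saddle point and the minima on both sides were optimised at B3LYP-D3(BJ)/def2-SVP in gas phase. Every other level here is a single point on those geometries. Two questions are open. How high is the barrier for this step at the level of the geometry, and how far does that number differ at the other levels? Unless something else is named, an energy here is an electronic energy at B3LYP-D3(BJ)/def2-SVP in the gas phase, and a barrier is counted from the minimum at the reactant end of the path.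

I take the differences first, one level at a time. The first single point leaves out the dispersion term. At B3LYP-D3(BJ)/def2-SVP, in electronic energy, the D3(BJ) dispersion term moves the barrier, counted from the minimum at the reactant end of the path, by 0.4 kcal/mol, which counts as about the same. The second single point comes next. Set against B3LYP-D3(BJ)/def2-SVP, M06-2X/def2-TZVP//B3LYP-D3(BJ)/def2-SVP raises the barrier, counted from the minimum at the reactant end of the path, by 2.4 kcal/mol, both in electronic energy in the gas phase. The third single point is the last of them. Set against B3LYP-D3(BJ)/def2-SVP, ωB97M-V/def2-TZVP//B3LYP-D3(BJ)/def2-SVP raises the barrier, counted from the minimum at the reactant end of the path, by 3.4 kcal/mol, both in electronic energy in the gas phase.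

Now for the barriers themselves, in the same order, beginning at the geometry's level. The calculation there arrives at a barrier in electronic energy above the minimum at the reactant end of the path at B3LYP-D3(BJ)/def2-SVP in the gas phase that comes to 89.3 kcal/mol. The first single point gives a barrier in electronic energy above the minimum at the reactant end of the path at B3LYP/def2-SVP//B3LYP-D3(BJ)/def2-SVP in the gas phase that comes to 89.0 kcal/mol. The second gives a barrier in electronic energy above the minimum at the reactant end of the path at M06-2X/def2-TZVP//B3LYP-D3(BJ)/def2-SVP in the gas phase that comes to 91.7 kcal/mol. The third gives a barrier in electronic energy above the minimum at the reactant end of the path at ωB97M-V/def2-TZVP//B3LYP-D3(BJ)/def2-SVP in the gas phase that comes to 92.7 kcal/mol.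

That leaves the two ends of the path. What separates them in energy at each of these levels? The computed answer at the geometry's level is a reaction energy of 27.4 kcal/mol in electronic energy between the minima at the two ends of the path at B3LYP-D3(BJ)/def2-SVP in the gas phase. The first single point has a reaction energy of 25.9 kcal/mol in electronic energy between the minima at the two ends of the path at B3LYP/def2-SVP//B3LYP-D3(BJ)/def2-SVP in the gas phase. The second has a reaction energy of 29.3 kcal/mol in electronic energy between the minima at the two ends of the path at M06-2X/def2-TZVP//B3LYP-D3(BJ)/def2-SVP in the gas phase. The third has a reaction energy of 30.9 kcal/mol in electronic energy between the minima at the two ends of the path at ωB97M-V/def2-TZVP//B3LYP-D3(BJ)/def2-SVP in the gas phase.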